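What bonds have to be made and broken in `[CH3:8][OH:3].COc1ccc(/[N:2]=[CH:7]/C)cc1>>[CH2:8]=[O:3].COc1ccc([NH:2][CH2:7]C)cc1`?

The step drawn here, read from left to right, is an uncatalysed transfer of two hydrogens from an alcohol to an imine.

H8-C7 forms, and H3-N2 forms. H8-C8 breaks, and O3-H3 breaks. C8-O3 rises to a double bond, and C7-N2 drops to a single bond.

What is the molecule that gives up the two hydrogens? It is methanol. Its carbon, C8, bears three hydrogens, H8 among them, and is joined to the oxygen O3. O3 bears H3. The two hydrogens that leave methanol therefore stand on neighbouring atoms, H8 on carbon and H3 on oxygen.

What is the molecule that receives them? It is the imine, with a double bond between C7 and N2. C7 bears a methyl group and one hydrogen. N2 bears a six-membered aromatic carbon ring, and that ring carries a methoxy group para to N2. The two atoms that receive the hydrogens are neighbours as well, and each hydrogen has its own destination: H8 passes from carbon to carbon, H3 from oxygen to nitrogen.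

Which parts of the imine stay as drawn? The ring, the methoxy group and the methyl group on C7 all do.

What is new in the products? Methanol has become formaldehyde, in which C8 keeps two hydrogens. The imine has become a secondary amine: N2 now bears the former H3, and C7 now bears the former H8, which completes an ethyl group on N2.

Both barriers are electronic energies in the gas phase, counted from the separated molecules, on geometries from B3LYP-D3(BJ)/def2-SVP.

Between M06-2X/def2-TZVP and ωB97M-V/def2-TZVP this step's barrier moves by -0.3 kcal/mol: from 29.7 kcal/mol to 29.4 kcal/mol.

The class's own record, 62 steps computed alike: a median move of -0.2 kcal/mol, eight of ten from -0.7 kcal/mol to +0.1 kcal/mol: this step lies inside that span.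

The class's median move, -0.2 kcal/mol, is small: what counts on a next step of this class computed alike is the allowance: the barrier at M06-2X/def2-TZVP with the median added came within 0.5 kcal/mol of the barrier at ωB97M-V/def2-TZVP in eight of ten or more of these steps.

On this step itself 29.7 kcal/mol with the median added gives 29.5 kcal/mol, 0.1 kcal/mol from the 29.4 kcal/mol at ωB97M-V/def2-TZVP: within that allowance; without the median added the miss is 0.3 kcal/mol; this step is itself among the 62 steps counted.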